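`[CH:5]#[N+:4][CH2-:3].CC/[CH:7]=[CH:9]/[N+](=O)[O-]`

Start with the bonds, as you always do. C5-C9 forms and C3-C7 forms; that is the whole list of new bonds in `[CH:5]#[N+:4][CH2-:3].CC/[CH:7]=[CH:9]/[N+](=O)[O-]>>CC[C@@H:7]1[CH2:3][N:4]=[CH:5][C@H:9]1[N+](=O)[O-]`. Where do these atoms sit? C5 and C3 are the two carbon ends of `[CH:5]#[N+:4][CH2-:3]`, with N4 between them. C7 and C9 are the two alkene carbons of `CC/[CH:7]=[CH:9]/[N+](=O)[O-]`: C7 carries the ethyl group and C9 the nitro group. Each end of the three-atom unit is joined to one alkene carbon, so a ring closes. Count the ring in `CC[C@@H:7]1[CH2:3][N:4]=[CH:5][C@H:9]1[N+](=O)[O-]`: three atoms come from one molecule and two from the other, which makes five. In the drawn product C9-C7 drops to a single bond, while N4 keeps a double bond to C5.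

Now to the real subject of today. The saddle point, and the minima on both sides of it, were optimised at B3LYP-D3(BJ)/def2-SVP in the gas phase. Every other level you will meet here is a single point on those same geometries. You have two other levels to look at. One has the same name with the dispersion term left out. The other differs in both parts of its name.

What do you want to know? How high is the barrier at the geometry's own level? What does the dispersion term do to it? What does going over to the third level do to it? Hold these questions open for a moment, and fix the convention: energies are given in electronic energy at B3LYP-D3(BJ)/def2-SVP in the gas phase, unless something else is named, and a barrier is counted from the separated molecules.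

Take the shifts to begin with, and the dispersion term among them. The calculation finds that at B3LYP-D3(BJ)/def2-SVP, in electronic energy, the D3(BJ) dispersion term lowers the barrier, counted from the separated molecules, by 6.8 kcal/mol. And the third level? There, set against B3LYP-D3(BJ)/def2-SVP, ωB97X-D/def2-TZVP//B3LYP-D3(BJ)/def2-SVP raises the barrier, counted from the separated molecules, by 4.2 kcal/mol, both in electronic energy in the gas phase.

With both shifts in hand you can read the barriers themselves, level by level: on the geometries optimised at B3LYP-D3(BJ)/def2-SVP, the saddle point's and those of the minima on both sides, the barrier in electronic energy above the separated molecules in the gas phase comes to 0.1 kcal/mol at B3LYP-D3(BJ)/def2-SVP, 6.9 kcal/mol at B3LYP/def2-SVP and 4.3 kcal/mol at ωB97X-D/def2-TZVP.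

One paragraph is left, for the reaction energies, in the same order of levels. The geometry's own level yields a reaction energy of -68.7 kcal/mol in electronic energy between the separate, relaxed molecules of the two sides at B3LYP-D3(BJ)/def2-SVP in the gas phase. Leaving the dispersion term out, you get a reaction energy of -62.0 kcal/mol in electronic energy between the separate, relaxed molecules of the two sides at B3LYP/def2-SVP//B3LYP-D3(BJ)/def2-SVP in the gas phase. For the third level the computed value is a reaction energy of -72.9 kcal/mol in electronic energy between the separate, relaxed molecules of the two sides at ωB97X-D/def2-TZVP//B3LYP-D3(BJ)/def2-SVP in the gas phase.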